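`C[C@:8]12[CH:9]=[CH:3][C@H:4]([O:2][C:5]1=O)[C:10](CO)=[CH:6]2`

Notes for later, on this carbon dioxide loss. Start with the substituents. A methyl group sits on C8, and C8 also carries the carbonyl carbon C5 of the lactone bridge. The other end of that bridge is O2, bonded to C4, which carries one hydrogen. The hydroxymethyl group sits on C10, the ring neighbour of C4, and C10 is doubly bonded to C6. C6 in turn is bonded to C8. Written out with labels, the step is `C[C@:8]12[CH:9]=[CH:3][C@H:4]([O:2][C:5]1=O)[C:10](CO)=[CH:6]2>>C[c:8]1[cH:9][cH:3][cH:4][c:10](CO)[cH:6]1.O=[C:5]=[O:2]`.

As drawn, from left to right, this step is a retro-Diels-Alder loss of carbon dioxide from the bicyclic adduct of a 2-pyrone and an alkyne.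

C8-C5 and C4-O2 break, and C5 leaves with O2 as `O=C=O`. That leaves a six-membered aromatic ring with both substituents still on it, `Cc1cccc(CO)c1`.

From the structures one would expect a fairly easy fragmentation. The forecaster reasoned, mistakenly, that the carbonyl part of the bridge should need little reorganization to reach the shape of carbon dioxide, when in fact the bent unit of C5 and its oxygens has to become linear. It reasoned that the pull of forming the aromatic ring should be partly felt at the saddle point. The forecaster judged that the methyl and hydroxymethyl groups should have only a small effect. In the forecaster's view carbon dioxide should be a very good leaving fragment, and that should bring the barrier down. One would then expect a barrier a bit under that of a plain hydrocarbon bicycle. The forecaster reasoned that the change from lactone to carbon dioxide and the new aromatic ring should both push the reaction energy well below zero.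

So how high is the climb? Barriers are counted from the reactant at its lowest located minimum; unless something else is named they are given in electronic energy, in the gas phase, at ωB97M-V/def2-TZVP//B3LYP-D3(BJ)/def2-SVP. The calculation puts the saddle point at a barrier of 20.4 kcal/mol in electronic energy above the reactant at its lowest located minimum at ωB97M-V/def2-TZVP//B3LYP-D3(BJ)/def2-SVP in the gas phase. The blind forecast of 27.0 kcal/mol for the barrier in electronic energy above the reactant at its lowest located minimum at ωB97M-V/def2-TZVP//B3LYP-D3(BJ)/def2-SVP in the gas phase came out 6.6 kcal/mol too high.

Now the other levels. On the geometries optimised at B3LYP-D3(BJ)/def2-SVP, the saddle point's and those of the minima on both sides, the barrier in electronic energy above the reactant at its lowest located minimum in the gas phase comes to 15.4 kcal/mol at B3LYP-D3(BJ)/def2-SVP, 20.6 kcal/mol at M06-2X/def2-TZVP, 20.4 kcal/mol at ωB97X-D/def2-SVP and 20.4 kcal/mol at ωB97M-V/def2-TZVP. Two shifts go in the notes as well. Set against B3LYP-D3(BJ)/def2-SVP, M06-2X/def2-TZVP//B3LYP-D3(BJ)/def2-SVP raises the barrier, counted from the reactant at its lowest located minimum, by 5.2 kcal/mol, both in electronic energy in the gas phase. Set against B3LYP-D3(BJ)/def2-SVP, ωB97X-D/def2-SVP//B3LYP-D3(BJ)/def2-SVP raises the barrier, counted from the reactant at its lowest located minimum, by 5.0 kcal/mol, both in electronic energy in the gas phase.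

Finally, where the step leads. The step ends with a reaction energy of -47.3 kcal/mol in electronic energy between the minima at the two ends of the path at ωB97M-V/def2-TZVP//B3LYP-D3(BJ)/def2-SVP in the gas phase. The same step has a reaction energy of -54.2 kcal/mol in electronic energy between the minima at the two ends of the path at B3LYP-D3(BJ)/def2-SVP in the gas phase. The products show a reaction energy of -41.6 kcal/mol in electronic energy between the separate, relaxed molecules of the two sides at ωB97M-V/def2-TZVP//B3LYP-D3(BJ)/def2-SVP in the gas phase. The blind forecast of -40.0 kcal/mol for the reaction energy in electronic energy between the separate, relaxed molecules of the two sides at ωB97M-V/def2-TZVP//B3LYP-D3(BJ)/def2-SVP in the gas phase came out 1.6 kcal/mol too high, which counts as a hit.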